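`c1ccc([N-:1][N+:7]#[CH:2])cc1.C[C:4]#[C:9]c1ccco1>>C[c:4]1[n:1](-c2ccccc2)[n:7][cH:2][c:9]1-c1ccco1`

`Cl[C:2]#[N+:7][N-:1]c1ccccc1.C[C:4]#[C:9]c1ccco1>>C[c:4]1[n:1](-c2ccccc2)[n:7][c:2](Cl)[c:9]1-c1ccco1`

Read from left to right, both reactions drawn here are of one class: each is a 1,3-dipolar cycloaddition of a nitrile imine to an alkyne.

The hydrogen member and the chloro member differ at one atom: C2, the terminal carbon of the nitrile imine, carries a hydrogen atom in the hydrogen member and a chlorine atom in the chloro member. The rest of the two drawings is the same. The nitrile imine is a chain of three atoms: C2 is triple-bonded to N7, which bears the formal positive charge, and N7 is singly bonded to N1, which bears the formal negative charge and a phenyl ring. The partner in both reactions is an alkyne with two different ends: C4 carries a methyl group and C9 a furan ring, joined through the ring carbon beside its oxygen. Two bonds form, C2-C9 and N1-C4, and no bond between two atoms is lost outright. C2-N7 and C9-C4, triple in the reactants, stand as ring bonds in the product. The varied group sits directly on an atom that gains a bond: C2, the carbon end of C2-C9. Each product is a pyrazole, a ring of five atoms running N1, N7, C2, C9, C4. It carries the phenyl ring on N1, the methyl group on C4 and the furan ring on C9, while C2 keeps its hydrogen atom in the hydrogen member and its chlorine atom in the chloro member.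

Two barriers that lie 1.0 kcal/mol or less apart count as too close to call; both kinds of energy rest on the geometries computed at B3LYP-D3(BJ)/def2-SVP, and the harmonic frequencies are computed there too; the numbers compared are barriers at B3LYP-D3(BJ)/def2-SVP in the gas phase; the zero of both barriers is the separated molecules; the free energies are for 298.15 K, each molecule taken as an ideal gas at 1 atm; from two separated molecules a barrier in free energy also counts the free motion that is lost when the two move as one at the saddle point, which the electronic energy leaves out.

In electronic energy, the hydrogen member has a barrier of 4.5 kcal/mol and the chloro member one of 2.1 kcal/mol: the two lie 2.4 kcal/mol apart, and the chloro member has the lower barrier.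

The hydrogen member's barrier stands at 18.5 kcal/mol and the chloro member's at 16.2 kcal/mol in free energy, a gap of 2.3 kcal/mol with the chloro member as the lower.

Going from electronic energy to free energy, the barrier of the hydrogen member moves by +14.0 kcal/mol, that of the chloro member by +14.1 kcal/mol; taken as the chloro member's barrier less the hydrogen member's, the gap is -2.4 kcal/mol in electronic energy and -2.3 kcal/mol in free energy, a move of 0.1 kcal/mol.

With 59 pairs of 82 reactions of this class counted, a single barrier moves by a median of 12.1 kcal/mol, the gap of a pair by a median of 0.5 kcal/mol, signs left aside; eight of ten gaps stay within 0.8 kcal/mol; where the gap is called in electronic energy, in 28 pairs, the order holds in free energy in 20, turns in none and is too close to call in 8; the count takes in this pair too.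

For a further pair of this class, what the gap is in electronic energy serves as the estimate in free energy, and eight of ten stay within 0.8 kcal/mol of that; a single barrier is another matter: its median move, 12.1 kcal/mol, is at least twice the gap's, 0.5 kcal/mol; these numbers leave aside how near the harmonic treatment comes to the truth.

Here the gap moves by 0.1 kcal/mol, which is within the allowance of 0.8 kcal/mol; and the order stands: the lower barrier is the chloro member's in electronic energy and in free energy.

How often such an estimate holds was counted on some computed cases of the class; for further cases it may hold less often.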